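Let us start with what stands on the board: `C[Si:8](C)(C)[CH2:3][C:1](c1cccc(Cl)c1)=[O:7]>>C[Si:8](C)(C)[O:7][C:1](c1cccc(Cl)c1)=[CH2:3]`. On the left, a trimethylsilyl group sits on the methylene carbon C3 through Si8, and C3 is bonded to the carbonyl carbon C1. C1 also carries O7 and a phenyl ring with a chlorine at the meta position. On the right, Si8 sits on O7, and C3 has become a methylene end on C1, while the chlorinated ring stays as drawn. So Si8-O7 forms and Si8-C3 breaks; C3-C1 rises to a double bond and C1-O7 drops to a single bond.

As drawn, from left to right, this step is a 1,3-shift of a silyl group from carbon to oxygen.

We take the saddle point and the minima on both sides as optimised at B3LYP-D3(BJ)/def2-SVP, and every other level we write up is a single point on those geometries. How high is the barrier for this silyl shift? How far does that number differ from level to level? And how far do the two ends of the step lie apart at each level?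

Unless something else is named, an energy here is an electronic energy at B3LYP-D3(BJ)/def2-SVP in the gas phase, and a barrier is counted from the reactant at its lowest located minimum. For the geometry's own level, we write down a 34.1 kcal/mol barrier in electronic energy above the reactant at its lowest located minimum at B3LYP-D3(BJ)/def2-SVP in the gas phase. Under it goes a 32.0 kcal/mol barrier in electronic energy above the reactant at its lowest located minimum at B3LYP/6-31G(d)//B3LYP-D3(BJ)/def2-SVP in the gas phase. The next line of our column holds a 32.5 kcal/mol barrier in electronic energy above the reactant at its lowest located minimum at B3LYP-D3(BJ)/def2-TZVP//B3LYP-D3(BJ)/def2-SVP in the gas phase. Changing the name of the method, we come to a 30.9 kcal/mol barrier in electronic energy above the reactant at its lowest located minimum at M06-2X/def2-TZVP//B3LYP-D3(BJ)/def2-SVP in the gas phase. The column closes with a 34.0 kcal/mol barrier in electronic energy above the reactant at its lowest located minimum at ωB97X-D/def2-TZVP//B3LYP-D3(BJ)/def2-SVP in the gas phase.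

Now the two ends of the step, product against reactant. We begin a second column with a reaction energy of -6.8 kcal/mol in electronic energy between the separate, relaxed molecules of the two sides at B3LYP-D3(BJ)/def2-SVP in the gas phase. Under it we place a reaction energy of -7.2 kcal/mol in electronic energy between the separate, relaxed molecules of the two sides at B3LYP/6-31G(d)//B3LYP-D3(BJ)/def2-SVP in the gas phase. Then comes a reaction energy of -9.6 kcal/mol in electronic energy between the separate, relaxed molecules of the two sides at B3LYP-D3(BJ)/def2-TZVP//B3LYP-D3(BJ)/def2-SVP in the gas phase. The next entry is a reaction energy of -12.1 kcal/mol in electronic energy between the separate, relaxed molecules of the two sides at M06-2X/def2-TZVP//B3LYP-D3(BJ)/def2-SVP in the gas phase. Our last entry here is a reaction energy of -7.2 kcal/mol in electronic energy between the separate, relaxed molecules of the two sides at ωB97X-D/def2-TZVP//B3LYP-D3(BJ)/def2-SVP in the gas phase.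

What separates each barrier from the one at the geometry's own level? We go through the levels in the order of the first column. Taking the top line, set against B3LYP-D3(BJ)/def2-SVP, B3LYP/6-31G(d)//B3LYP-D3(BJ)/def2-SVP lowers the barrier, counted from the reactant at its lowest located minimum, by 2.1 kcal/mol, both in electronic energy in the gas phase. On the next line, set against B3LYP-D3(BJ)/def2-SVP, B3LYP-D3(BJ)/def2-TZVP//B3LYP-D3(BJ)/def2-SVP lowers the barrier, counted from the reactant at its lowest located minimum, by 1.6 kcal/mol, both in electronic energy in the gas phase. Turning to the third, set against B3LYP-D3(BJ)/def2-SVP, M06-2X/def2-TZVP//B3LYP-D3(BJ)/def2-SVP lowers the barrier, counted from the reactant at its lowest located minimum, by 3.2 kcal/mol, both in electronic energy in the gas phase. For the final line of the board, set against B3LYP-D3(BJ)/def2-SVP, ωB97X-D/def2-TZVP//B3LYP-D3(BJ)/def2-SVP moves the barrier, counted from the reactant at its lowest located minimum, by 0.1 kcal/mol, which counts as about the same, both in electronic energy in the gas phase.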